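`CC/[CH:1]=[CH:3]/[CH2:2][B:8](Cl)Cl>>CC[C@@H:1]([CH:3]=[CH2:2])[B:8](Cl)Cl`

`N#CC/[CH:1]=[CH:3]/[CH2:2][B:8](Cl)Cl>>N#CC[C@H:1]([CH:3]=[CH2:2])[B:8](Cl)Cl`

As drawn, from left to right, either reaction is a 1,3-borotropic shift of an allylboron compound.

Single change: C1 carries an ethyl group in the ethyl member and a cyanomethyl group, a methylene bearing a cyano group, in the cyanomethyl member. Nothing else differs between the two. Each reactant is an open chain: the group on C1, then a double bond from C1 to C3, then C3 joined to the methylene carbon C2, and C2 bonded to boron B8, which bears two chlorine atoms. In both reactions the B8-C1 bond forms and the B8-C2 bond breaks, so boron passes from one end of the allyl unit to the other. C2-C3 rises to a double bond, and C3-C1 drops to a single bond. The changed group sits directly on C1, an atom that gains a bond. Each product is a terminal alkene with C2 as its methylene end, and C1 is a stereocentre holding one hydrogen, the changed group, C3 and B8 with its two chlorines.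

Each structure is the one optimised at B3LYP-D3(BJ)/def2-SVP, whatever the level of its energy; both members' barriers are counted from the reactant at its lowest located minimum; every barrier below is an electronic energy in the gas phase; which barrier is the lower is said only for gaps over 1.0 kcal/mol.

At B3LYP/def2-SVP one finds a barrier of 25.9 kcal/mol for the ethyl member and of 27.1 kcal/mol for the cyanomethyl member, a gap of 1.2 kcal/mol with the ethyl member as the lower.

The ethyl member comes to a barrier of 24.2 kcal/mol at B3LYP-D3(BJ)/def2-SVP, the cyanomethyl member to one of 24.7 kcal/mol; at 0.5 kcal/mol apart the two are too close to call.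

From B3LYP/def2-SVP to B3LYP-D3(BJ)/def2-SVP the ethyl member's barrier moves by -1.7 kcal/mol and the cyanomethyl member's by -2.4 kcal/mol; the cyanomethyl member's barrier less the ethyl member's makes a gap of +1.2 kcal/mol before the change and of +0.5 kcal/mol after, a move of 0.7 kcal/mol.

Over 130 counted pairs, made of 95 reactions of this class, by size, the median move is 2.5 kcal/mol for a barrier and 0.6 kcal/mol for a gap, and eight gaps of ten move by 1.1 kcal/mol or less; 90 of the pairs have a gap that is called at B3LYP/def2-SVP: at B3LYP-D3(BJ)/def2-SVP the order is kept in 83 of these, turned round in none and too close to call in 7; the count takes in this pair too.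

When a further pair of the class is taken up, what the gap is at B3LYP/def2-SVP serves as the estimate at B3LYP-D3(BJ)/def2-SVP, and eight of ten stay within 1.1 kcal/mol of that; the barriers themselves move at least twice as far: 2.5 kcal/mol in the median against 0.6 kcal/mol; the 1.1 kcal/mol comes from the spread of the gaps' moves and says nothing of the error of either level.

Worked on this pair: a move of 0.7 kcal/mol, within the allowance of 1.1 kcal/mol; the pair's order, called at B3LYP/def2-SVP, comes too close to call at B3LYP-D3(BJ)/def2-SVP.

How often such an estimate holds was counted on some computed cases of the class; for further cases it may hold less often.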